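Where between reactants and product does this step place its transition state? Start with the drawing: `[CH:9]#[N+:1][S-:8].C/[CH:5]=[N:4]/c1ccc(Cl)cc1>>C[C@@H:5]1[S:8][N:1]=[CH:9][N:4]1c1ccc(Cl)cc1`. The step drawn here, read from left to right, is a 1,3-dipolar cycloaddition of a nitrile sulfide to an imine. Partner A is `[CH:9]#[N+:1][S-:8]`, which bears N1, S8 and C9, and partner B is `C/[CH:5]=[N:4]/c1ccc(Cl)cc1`, which bears N4 and C5.

Now read the structures atom by atom. In partner A, C9 carries one hydrogen and a triple bond to N1, and N1 is joined to S8. As drawn, N1 bears a formal positive charge and S8 a formal negative one. In partner B, C5 carries a methyl group and one hydrogen and is double-bonded to N4, and N4 bears the chlorophenyl ring. What has to change? Two bonds form, C9-N4 and S8-C5. C9-N1 drops to a double bond and N4-C5 drops to a single bond. The product is a five-membered ring. No bond is drawn as breaking outright.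

That leaves you with some open questions. How long are the new contacts at the transition state? How far has each bond travelled? Which partner gives up electrons? How high is the barrier, and where does the step end?

One convention, so that you can follow the numbers: by bond order is meant the Wiberg bond order in the IAO basis, by charge the IAO charge, at B3LYP-D3(BJ)/def2-SVP.

Take the distances. The optimised saddle point has 2.03 Å for C9-N4 and 2.86 Å for S8-C5 at the transition state. Set those beside the finished ring, which has a C9-N4 distance of 1.39 Å at the product end of the path and an S8-C5 distance of 1.87 Å.

How far has each bond come? You can read it from the bond orders, a bond order of 0.34 for C9-N4 at the transition state and a bond order of 0.20 for S8-C5. As progress, C9-N4 has covered 29% of the way to its product bond order, and S8-C5 has covered 20% of the way to its product bond order. On average the two forming bonds stand at 24% of their change in bond order.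

And the two bonds that must lose order? At this point of the path you find a bond order of 2.25 for C9-N1 and a bond order of 1.65 for N4-C5. So where does that place the saddle point, our opening question? This is an early transition state.

Which way do electrons move between the molecules? Partner B has given up 0.08 e of charge at the transition state, and partner A has taken up 0.08 e of charge at the transition state.

Now the energies. Energies are given in electronic energy at ωB97M-V/def2-TZVP//B3LYP-D3(BJ)/def2-SVP in the gas phase, unless something else is named, and a barrier is counted from the separated molecules. How high is the climb? The calculation gives a 2.9 kcal/mol barrier in electronic energy above the separated molecules at ωB97M-V/def2-TZVP//B3LYP-D3(BJ)/def2-SVP in the gas phase.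

And where does the step end? With the ring closed, you arrive at a -48.4 kcal/mol reaction energy in electronic energy between the separate, relaxed molecules of the two sides at ωB97M-V/def2-TZVP//B3LYP-D3(BJ)/def2-SVP in the gas phase.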